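`FC(F)(F)[C:9]1=[C:5](C(F)(F)F)[C@@:7]2(C3OCCO3)O[C@@H:3]1[CH:6]=[CH:2]2>>FC(F)(F)[c:9]1[c:5](C(F)(F)F)[c:7](C2OCCO2)o[cH:3]1.[CH:2]#[CH:6]`

`Fc1cccc([C@:7]23O[C@H:3]([CH:6]=[CH:2]2)[C:9](C(F)(F)F)=[C:5]3C(F)(F)F)c1>>Fc1cccc(-[c:7]2o[cH:3][c:9](C(F)(F)F)[c:5]2C(F)(F)F)c1.[CH:2]#[CH:6]`

As drawn, from left to right, either reaction is a retro-Diels-Alder loss of an alkyne from a 7-oxanorbornadiene to a furan.

Same in both: the bicyclic core, a six-membered carbon ring bridged across by one oxygen atom. That oxygen joins the two bridgeheads, C7 and C3, and C3 carries a hydrogen. Two carbon links run between the bridgeheads. One is the double bond C5-C9, with a trifluoromethyl group on each carbon, C5 bonded to C7 and C9 bonded to C3. The other is the double bond C6-C2, with a hydrogen on each carbon, C2 bonded to C7 and C6 bonded to C3.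

Two bonds break, C7-C2 and C3-C6, and both reactions break the same pair. C7-C5 and C9-C3 each rise to a double bond. C5-C9 drops to a single bond. C6-C2 rises to a triple bond.

The one group that differs stands on C7, so it sits directly on a reacting atom, the atom that loses its bond to C2. In the 1,3-dioxolan-2-yl member that group is a five-membered ring with two oxygens, bound through the carbon between them. In the 3-fluorophenyl member it is a benzene ring with a fluorine meta to the point of attachment.

Each reaction gives acetylene, made of C2 and C6, and a furan. The bridging oxygen becomes the furan's ring oxygen, with the varied group still on C7, trifluoromethyl groups on C5 and C9, and a hydrogen on C3.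

Gaps of 1.0 kcal/mol or less are left uncalled; a barrier means, for both members, the height above the reactant at its lowest located minimum; the numbers compared are electronic energies at B3LYP-D3(BJ)/def2-SVP; one set of geometries, from the gas phase, serves both media.

The 1,3-dioxolan-2-yl member comes to a barrier of 37.1 kcal/mol in the gas phase, the 3-fluorophenyl member to one of 34.0 kcal/mol; between the two lies a gap of 3.1 kcal/mol, the 3-fluorophenyl member being the lower.

The barriers in a conductor-like polarizable continuum model of toluene are 37.1 kcal/mol for the 1,3-dioxolan-2-yl member and 34.1 kcal/mol for the 3-fluorophenyl member: the 3-fluorophenyl member has the lower barrier, by 3.0 kcal/mol.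

Set against the gas phase, the conductor-like model of toluene moves the 1,3-dioxolan-2-yl member's barrier by 0.0 kcal/mol and the 3-fluorophenyl member's by +0.1 kcal/mol; the gap between the two, counted as the 3-fluorophenyl member's barrier less the 1,3-dioxolan-2-yl member's, changes from -3.1 kcal/mol to -3.0 kcal/mol, by 0.1 kcal/mol.

Across 202 counted pairs of 157 reactions in this class, 0.1 kcal/mol is the median size of a barrier's move and 0.1 kcal/mol that of a gap's; eight of ten gaps move by 0.2 kcal/mol or less; among the 95 pairs with a called gap in the gas phase the order is the same in the conductor-like model of toluene for 93, the other way round for none and too close to call for 2; the count takes in this pair too.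

Should a further pair of this class come up, the gap in the gas phase stands for the gap in the conductor-like model of toluene, give or take 0.2 kcal/mol in eight cases of ten; a single barrier moves no further here than a gap: 0.1 kcal/mol in the median against 0.1 kcal/mol; none of these numbers says how accurate the continuum model is.

This pair's own move of the gap, 0.1 kcal/mol, lies within the 0.2 kcal/mol that covers eight cases of ten; and the order stands: the lower barrier is the 3-fluorophenyl member's in the gas phase and in the conductor-like model of toluene.

How often such an estimate holds was counted on some computed cases of the class; for further cases it may hold less often.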